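Let us begin at the reactant end of the path, before any bond has started to change. Here is the whole step as drawn, with its reacting atoms labelled: `C[C@@:4]1(C(F)(F)F)[CH2:2][O:9][C:7]1=O>>C[C:4](C(F)(F)F)=[C:7]=O.[CH2:2]=[O:9]`. The step drawn here, read from left to right, is a [2+2] cycloreversion of a beta-lactone to a ketene and a carbonyl compound.

What do you have on the left? The reactant `C[C@@:4]1(C(F)(F)F)[CH2:2][O:9][C:7]1=O` is one molecule, a lactone with a four-membered ring. Walk round that ring and you meet its atoms in turn. The quaternary carbon C4 is bonded to the methylene carbon C2. C2 is bonded to the ring oxygen O9. O9 is bonded to the carbonyl carbon C7, and C7 is bonded back to C4.

Which groups sit on the reacting atoms? C4 carries a methyl group and a trifluoromethyl group beside its two ring bonds. It bears four different substituents and is a stereocentre as drawn. The three fluorine atoms sit on the carbon attached to C4, next to that reacting atom and one bond away from it. C2 carries two hydrogens. C7 carries the carbonyl oxygen outside the ring, and O9 carries nothing beyond its two ring bonds.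

And what do you have on the right? There are two molecules. The ketene `C[C:4](C(F)(F)F)=[C:7]=O` has C4 doubly bonded to C7, and C7 is doubly bonded to its oxygen. The methyl and trifluoromethyl groups are still on C4, which now has three substituents, and the stereocentre of the reactant is gone. The other product, `[CH2:2]=[O:9]`, is formaldehyde, made of C2 with its two hydrogens and O9.

Which bonds have to change to get from one side to the other? Compare the two sides ring bond by ring bond. C4-C2 breaks. O9-C7 breaks. These two bonds lie on opposite sides of the ring and share no atom. C4-C7 rises to a double bond. C2-O9 rises to a double bond. Does any new connection appear? No pair of atoms that is unbonded on the left is bonded on the right. The ring simply comes apart into two pieces, each holding two of its four atoms.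

Where between the two ends of the path does the saddle point lie?

How far a bond has come means the share that it has made of its change in Wiberg bond order between the path's two ends; energies are electronic, at B3LYP-D3(BJ)/def2-SVP, in the gas phase, counted from the minimum at the reactant end of the path. 61.5 kcal/mol up to the saddle point, +31.5 kcal/mol from end to end of the path. The saddle point has C4-C2 at 2.19 Å (bond order 0.35) and O9-C7 at 1.92 Å (bond order 0.34). At the saddle point the two breaking bonds have come 67% of their way on the mean; its class, 143 steps computed alike, has a median of 62%, with eight of ten from 55% to 68%: this step lies at the upper edge of that span, within a point of its end. Up to a reaction energy of +25.4 kcal/mol, their median, these steps make up the less uphill half, with saddle points at a median of 57%; the other half at 65%: in this class the bonds have come less far at the saddle points of the less uphill steps; this step is of the more uphill half. Three classes, computed alike and ordered by their median reaction energies, each with that median and, behind it, the median of how far the bonds have come at its saddle points: a retro-Diels-Alder loss of dinitrogen from the bicyclic adduct of an azine and an alkene, 196 steps: -35.2 kcal/mol, 39%; a cycloreversion of a primary ozonide to a carbonyl oxide and a carbonyl compound, 32 steps: -10.1 kcal/mol, 54%; this step's class, 143 steps: +25.4 kcal/mol, 62%. In this step's class the bonds have come within 7 points of the class's median in eight of ten or more of the steps: so much to allow for on a next step of the class; less far the less uphill that next step is.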